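`O=[C:9]=[CH2:8].C[CH:5](C)[CH:6](O)[OH:7]`

H7-C8 and C5-C9 are the bonds to be made, O7-H7 and C6-C5 the bonds to be broken, in `O=[C:9]=[CH2:8].C[CH:5](C)[CH:6](O)[OH:7]>>O[CH:6]=[O:7].C[CH:5](C)[C:9](=O)[CH3:8]`. A class means here the same pattern of bonds that form, break or change their order, between the same elements; its members are steps of two public data sets, computed anew.

Which molecules carry these atoms? One partner is ketene, `[CH2:8]=[C:9]=O`: its methylene end C8 is double-bonded to C9, and C9 is double-bonded to an oxygen atom. The other partner is a geminal diol, `C[CH:5](C)[CH:6](O)[OH:7]`, in which C6 bears two hydroxyl groups, one hydrogen and C5.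

What sits at the reacting atoms? C5 is the branching carbon of an isopropyl group: it bears two methyl groups and one hydrogen, and C6 is its fourth neighbour. O7 is one of the two hydroxyl oxygens on C6, and it bears H7. C8 bears two hydrogens, and C9 bears none. The oxygen on C9 and the second hydroxyl group on C6 take no part in the list of changing bonds.

What form do the reacting atoms take at the saddle point? There they make up a ring of six atoms, running from H7 through O7, C6, C5, C9 and C8 and closing back at H7.

What comes out of the step? C6-O7 rises to a double bond, and C6 is left bearing that oxygen, its hydrogen and its remaining hydroxyl group: this is formic acid, `[O:7]=[CH:6]O`. C8-C9 drops to a single bond. The new bond C5-C9 puts the isopropyl group on C9, and the new bond H7-C8 makes C8 a methyl carbon, which gives the ketone `CC(=O)C(C)C`.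

Electronic energies in the gas phase, barriers from the separated molecules; both levels on geometries from B3LYP-D3(BJ)/def2-SVP. 62.2 kcal/mol at B3LYP/def2-SVP, 54.5 kcal/mol at B3LYP-D3(BJ)/def2-SVP: this step's barrier moves by -7.7 kcal/mol between the two. Of its class 68 steps are computed alike: for them that move has a median of -6.6 kcal/mol, and eight of ten lie between -8.1 kcal/mol and -5.6 kcal/mol: this step lies inside that span. In eight of ten or more of these steps the class's median, added to the barrier at B3LYP/def2-SVP, gave the barrier at B3LYP-D3(BJ)/def2-SVP to within 1.5 kcal/mol: on a next step of the class computed alike allow for that much. For this step too the sum came within the allowance: 55.6 kcal/mol, 1.1 kcal/mol from its barrier at B3LYP-D3(BJ)/def2-SVP; with nothing added the two barriers lie 7.7 kcal/mol apart; this step is one of the 68 steps counted.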